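`Cl[C:1]([CH:7]=[CH2:6])=[CH2:5].O=C1C=C(Cl)C(=O)[CH:2]=[CH:10]1`
`Cl[C:1]([CH:7]=[CH2:6])=[CH2:5].O=C1C=CC(=O)[CH:3]=[C:9]1Cl`

All eight paths start from the same two molecules, the diene `[CH2:6]=[CH:7][C:1](=[CH2:5])Cl` and `O=C1C=CC(=O)C(Cl)=C1`, and every one closes a new six-membered ring. In the diene, chlorine stands on C1, and the methylene ends are C5 and C6. The second molecule carries two carbon-carbon double bonds in its ring: one bears the chlorine, the other bears hydrogen alone. The paths differ in which double bond reacts, in which way round the diene meets it, and in whether the transition state is endo or exo.

At the chlorine-free double bond the atoms are called C2 and C10, as in `Cl[C:1]([CH:7]=[CH2:6])=[CH2:5].O=C1C=C(Cl)C(=O)[CH:2]=[CH:10]1>>O=C1C=C(Cl)C(=O)[C@@H:2]2[CH2:5][C:1](Cl)=[CH:7][CH2:6][C@H:10]12`. At the chlorinated one they are C3 and C9, with the chlorine on C9, as in `Cl[C:1]([CH:7]=[CH2:6])=[CH2:5].O=C1C=CC(=O)[CH:3]=[C:9]1Cl>>O=C1C=CC(=O)[C@@H:3]2[CH2:6][CH:7]=[C:1](Cl)[CH2:5][C@:9]12Cl`. Path 1 and path 2 join C6 to C10 and C5 to C2; path 3 and path 4 join C6 to C2 and C5 to C10. Path 5 and path 6 join C6 to C9 and C5 to C3; path 7 and path 8 join C6 to C3 and C5 to C9. Path 1, path 3, path 5 and path 7 are endo; path 2, path 4, path 6 and path 8 are exo. On every path two bonds form, C7-C1 rises to a double bond, C6-C7 and C1-C5 drop to single bonds, and C2-C10 or C3-C9 drops to a single bond. At each transition state the reacting atoms form a ring of six atoms.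

Which double bond gives the lower barrier? Does the way round count, and does endo or exo? And how far have the two new bonds come at each transition state?

On the chlorine-free double bond, the optimised structures have 2.25 Å for C6-C10 and 2.25 Å for C5-C2 at the transition state of path 1, and 2.27 Å for C6-C10 and 2.24 Å for C5-C2 at the transition state of path 2. The other way round shows 2.28 Å for C6-C2 and 2.21 Å for C5-C10 at the transition state of path 3, and 2.32 Å for C6-C2 and 2.20 Å for C5-C10 at the transition state of path 4. On the chlorinated double bond the calculation finds 2.40 Å for C6-C9 and 2.08 Å for C5-C3 at the transition state of path 5, and 2.38 Å for C6-C9 and 2.12 Å for C5-C3 at the transition state of path 6. Its other way round has 2.11 Å for C6-C3 and 2.35 Å for C5-C9 at the transition state of path 7, and 2.19 Å for C6-C3 and 2.30 Å for C5-C9 at the transition state of path 8.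

For how far these bonds have changed, bond orders are Wiberg bond orders in the IAO basis, at B3LYP-D3(BJ)/def2-SVP. The two forming bonds have made 34% of their change in bond order on average at the transition state of path 1, and the two forming bonds have made 36% of their change in bond order on average at the transition state of path 5. The transition state is early in all eight paths.

For the heights of these transition states, barriers are counted from the separated molecules; unless something else is named they are given in electronic energy, in the gas phase, at ωB97M-V/def2-TZVP//B3LYP-D3(BJ)/def2-SVP. Across the eight paths, in rising order of the barrier in electronic energy above the separated molecules at ωB97M-V/def2-TZVP//B3LYP-D3(BJ)/def2-SVP in the gas phase: path 3, 13.1 kcal/mol, and path 1, 13.3 kcal/mol, about the same; path 5, 14.8 kcal/mol, and path 7, 14.8 kcal/mol, about the same; path 4, 16.0 kcal/mol, and path 2, 16.1 kcal/mol, about the same; path 6, 17.7 kcal/mol, and path 8, 18.2 kcal/mol, about the same. For the two paths at the head of that list, the barrier in electronic energy above the separated molecules at ωB97M-V/def2-TZVP//B3LYP-D3(BJ)/def2-SVP in the gas phase of path 3 and that of path 1 lie 0.2 kcal/mol apart, which counts as about the same. Path 3 and path 1 lie too close to name a winner.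

Path 3 is endo and path 4 exo, on the same double bond and the same way round. For this pair, the barrier in electronic energy above the separated molecules at ωB97M-V/def2-TZVP//B3LYP-D3(BJ)/def2-SVP in the gas phase of path 3 lies 2.9 kcal/mol below that of path 4. Path 7 is endo as well, on the chlorinated double bond, and here the barrier in electronic energy above the separated molecules at ωB97M-V/def2-TZVP//B3LYP-D3(BJ)/def2-SVP in the gas phase of path 7 lies 1.7 kcal/mol above that of path 3. Over all eight paths the calculation has a range of 5.1 kcal/mol between the lowest and the highest value of the barrier in electronic energy above the separated molecules at ωB97M-V/def2-TZVP//B3LYP-D3(BJ)/def2-SVP in the gas phase in the series.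

What do the transition states show bond by bond? At the transition state of path 1, C5-C2 and C6-C10 are about equally far along, and at the transition state of path 2, C5-C2 and C6-C10 are about equally far along. On the chlorinated double bond, at the transition state of path 5, C5-C3 is further along than C6-C9, and at the transition state of path 6, C6-C9 is less advanced than C5-C3. The computed structures come to a synchronicity of 0.98 at the transition state of path 1, a synchronicity of 0.92 at the transition state of path 3 and a synchronicity of 0.82 at the transition state of path 7.

For the products, in rising order of the reaction energy in electronic energy between the separate, relaxed molecules of the two sides at ωB97M-V/def2-TZVP//B3LYP-D3(BJ)/def2-SVP in the gas phase: path 6, -46.3 kcal/mol, and path 5, -46.2 kcal/mol, and path 7, -46.1 kcal/mol, and path 8, -46.1 kcal/mol, and path 3, -45.9 kcal/mol, and path 4, -45.9 kcal/mol, and path 1, -45.8 kcal/mol, and path 2, -45.8 kcal/mol, about the same.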